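`CC[CH:3]=[N+:5]=[N-:6].CCO[C:9]#[CH:1]`

The ring to keep in view is the one the reacting atoms form at the saddle point: five atoms, C3, N5, N6, C9 and C1, in `CC[CH:3]=[N+:5]=[N-:6].CCO[C:9]#[CH:1]>>CCO[C:9]1=[CH:1][C@H:3](CC)[N:5]=[N:6]1`.

Note to self: read the structures before touching any energy. On the left, `CC[CH:3]=[N+:5]=[N-:6]` has C3, with its ethyl group and one hydrogen, double-bonded to N5, and N5 double-bonded to the terminal N6. N5 carries the plus charge and N6 the minus charge. The partner `[CH:1]#[C:9]OCC` has the triple bond C1-C9, with the ethoxy group on C9 and a hydrogen on C1. On the right stands `CCO[C:9]1=[CH:1][C@H:3](CC)[N:5]=[N:6]1`. Two new bonds appear there: C3-C1 forms and N6-C9 forms. C3-N5 drops to a single bond. C1-C9 is drawn triple on the left and double on the right. The formal charges are gone, and C3 is now a stereocentre.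

As drawn, from left to right, this step is a 1,3-dipolar cycloaddition of a diazo compound to an alkyne.

The saddle point and the minima on both sides were optimised at B3LYP-D3(BJ)/def2-SVP, and every other level here is a single point on those geometries. How high is the barrier for this step? What does each single point make of it? And what does each level give for the reaction energy?

One convention for these notes: what follows is electronic energy at B3LYP-D3(BJ)/def2-SVP in the gas phase, with each barrier counted from the separated molecules, wherever nothing else is named. The reference number is an 11.2 kcal/mol barrier at B3LYP-D3(BJ)/def2-SVP in the gas phase, in electronic energy, above the separated molecules. Keeping the basis set, the first single point comes to a 17.2 kcal/mol barrier at B3LYP/def2-SVP//B3LYP-D3(BJ)/def2-SVP in the gas phase, in electronic energy, above the separated molecules. The next one brings a 10.1 kcal/mol barrier at B3LYP-D3(BJ)/6-31G(d)//B3LYP-D3(BJ)/def2-SVP in the gas phase, in electronic energy, above the separated molecules. The third stands at a 13.9 kcal/mol barrier at B3LYP-D3(BJ)/def2-TZVP//B3LYP-D3(BJ)/def2-SVP in the gas phase, in electronic energy, above the separated molecules. With a new functional, the fourth single point carries a 13.4 kcal/mol barrier at M06-2X/6-31G(d)//B3LYP-D3(BJ)/def2-SVP in the gas phase, in electronic energy, above the separated molecules. The last of the set comes to a 16.7 kcal/mol barrier at M06-2X/def2-TZVP//B3LYP-D3(BJ)/def2-SVP in the gas phase, in electronic energy, above the separated molecules.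

Now the two ends of the path, in the same order of levels. The reference here is a -65.6 kcal/mol reaction energy at B3LYP-D3(BJ)/def2-SVP in the gas phase, in electronic energy, between the separate, relaxed molecules of the two sides. The first single point brings a -59.9 kcal/mol reaction energy at B3LYP/def2-SVP//B3LYP-D3(BJ)/def2-SVP in the gas phase, in electronic energy, between the separate, relaxed molecules of the two sides. The next one comes to a -69.4 kcal/mol reaction energy at B3LYP-D3(BJ)/6-31G(d)//B3LYP-D3(BJ)/def2-SVP in the gas phase, in electronic energy, between the separate, relaxed molecules of the two sides. The third stands at a -59.9 kcal/mol reaction energy at B3LYP-D3(BJ)/def2-TZVP//B3LYP-D3(BJ)/def2-SVP in the gas phase, in electronic energy, between the separate, relaxed molecules of the two sides. The fourth carries a -71.1 kcal/mol reaction energy at M06-2X/6-31G(d)//B3LYP-D3(BJ)/def2-SVP in the gas phase, in electronic energy, between the separate, relaxed molecules of the two sides. For the last of the set, the calculation gives a -62.6 kcal/mol reaction energy at M06-2X/def2-TZVP//B3LYP-D3(BJ)/def2-SVP in the gas phase, in electronic energy, between the separate, relaxed molecules of the two sides.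

Now the shifts of the barrier against the geometry's own level, taken in the same order.

Start with the level that shares its basis set: set against B3LYP-D3(BJ)/def2-SVP, B3LYP/def2-SVP//B3LYP-D3(BJ)/def2-SVP raises the barrier, counted from the separated molecules, by 6.0 kcal/mol; both barriers are in electronic energy in the gas phase. For the next single point, set against B3LYP-D3(BJ)/def2-SVP, B3LYP-D3(BJ)/6-31G(d)//B3LYP-D3(BJ)/def2-SVP lowers the barrier, counted from the separated molecules, by 1.1 kcal/mol; both barriers are in electronic energy in the gas phase. For the third, set against B3LYP-D3(BJ)/def2-SVP, B3LYP-D3(BJ)/def2-TZVP//B3LYP-D3(BJ)/def2-SVP raises the barrier, counted from the separated molecules, by 2.7 kcal/mol; both barriers are in electronic energy in the gas phase. Then the remaining two levels, and for the fourth single point, set against B3LYP-D3(BJ)/def2-SVP, M06-2X/6-31G(d)//B3LYP-D3(BJ)/def2-SVP raises the barrier, counted from the separated molecules, by 2.2 kcal/mol; both barriers are in electronic energy in the gas phase. For the last of the set, set against B3LYP-D3(BJ)/def2-SVP, M06-2X/def2-TZVP//B3LYP-D3(BJ)/def2-SVP raises the barrier, counted from the separated molecules, by 5.5 kcal/mol; both barriers are in electronic energy in the gas phase.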